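Which bonds change when this beta-lactam comes apart, and how high is the barrier?

Start with the groups on the reacting atoms, as drawn: `COc1cccc([C@@:5]2(C)[CH2:2][C:3](=O)[N:8]2C)c1>>COc1cccc([C:5](C)=[CH2:2])c1.C[N:8]=[C:3]=O`.

As drawn, from left to right, this step is a [2+2] cycloreversion of a beta-lactam to an alkene and an isocyanate.

The reactant holds a four-membered ring. C5 is a stereocentre with four different groups: a methyl group, a phenyl ring carrying a methoxy group in the meta position, the methylene carbon C2 and the nitrogen N8. C2 has two hydrogens and is bonded to C5 and C3. C3 is the carbonyl carbon of the lactam, double-bonded to oxygen and bonded to C2 and N8. N8 is the lactam nitrogen and carries a methyl group.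

Two ring bonds break, C2-C3 and C5-N8, and these stand opposite each other in the ring. C2-C5 rises to a double bond: the alkene has C5 bearing the methyl group and the phenyl ring, with C2 as a terminal methylene, and C5 is no longer a stereocentre. N8-C3 rises to a double bond: in the isocyanate, C3 bears two double bonds, one to N8 and one to oxygen.

One level throughout, B3LYP-D3(BJ)/def2-SVP, gas phase, geometries and harmonic frequencies included; in this class one molecule passes through the saddle point; each barrier is taken from the reactant at its lowest located minimum.

The energy that vibrations keep at absolute zero, the zero-point energy, differs between starting point and saddle point: that difference is added to the electronic barrier.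

A correction of -2.3 kcal/mol leads from this step's barrier of 46.2 kcal/mol in electronic energy to 43.9 kcal/mol with zero-point energy.

Over 46 counted steps of the class: a median correction of -3.3 kcal/mol, -3.5 kcal/mol to -2.5 kcal/mol for four in five; this step's correction lies over that range.

Taking 3.3 kcal/mol off the electronic barrier of each of these steps gave the one with zero-point energy to within 0.8 kcal/mol in at least four cases in five: the margin to keep.

Tried on this step: 46.2 kcal/mol with 3.3 kcal/mol taken off comes to 42.9 kcal/mol; the calculation gives 43.9 kcal/mol: 1.0 kcal/mol off, outside the margin.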